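The ring of atoms in which the bonds change can be read from the reaction as drawn, `Fc1ccc([N:2]=[N+:5]=[N-:1])cc1.c1cc([C:4]#[CH:6])co1>>Fc1ccc(-[n:2]2[n:5][n:1][cH:6][c:4]2-c2ccoc2)cc1`. At the saddle point the reacting atoms N2, N5, N1, C6 and C4 form a ring of five atoms. The step drawn here, read from left to right, is a 1,3-dipolar cycloaddition of an azide to an alkyne. N2 is the azide nitrogen that carries the fluorinated benzene ring, N5 is the central nitrogen and N1 is the terminal one. On the other partner, C4 carries the furan ring and C6 carries the hydrogen. Two bonds form, N2-C4 and N1-C6. N5 stays between N2 and N1, and C4 stays bonded to C6. As drawn, N5 bears a formal positive charge and N1 a formal negative one, while the drawn product bears no formal charges. Its new ring holds three nitrogens and two carbons.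

The saddle point and the minima on both sides were optimised at B3LYP-D3(BJ)/def2-SVP, and every other level named below is a single point on those structures. Two questions are open. How high is the barrier to this ring, and how much does the number differ from level to level? Energies are given in electronic energy at B3LYP-D3(BJ)/def2-SVP in the gas phase and a barrier is counted from the separated molecules, unless something else is named. The calculation arrives at a barrier that comes to 13.2 kcal/mol above the separated molecules, in electronic energy at B3LYP-D3(BJ)/def2-SVP in the gas phase. For the whole step, the balance is a reaction energy that comes to -70.0 kcal/mol between the separate, relaxed molecules of the two sides, in electronic energy at B3LYP-D3(BJ)/def2-SVP in the gas phase.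

The next level to take up is B3LYP/6-31G(d). Here the saddle point stands at a barrier that comes to 19.2 kcal/mol above the separated molecules, in electronic energy at B3LYP/6-31G(d)//B3LYP-D3(BJ)/def2-SVP in the gas phase. The two sides of the step are separated by a reaction energy that comes to -64.4 kcal/mol between the separate, relaxed molecules of the two sides, in electronic energy at B3LYP/6-31G(d)//B3LYP-D3(BJ)/def2-SVP in the gas phase. In electronic energy in the gas phase, the change from B3LYP-D3(BJ)/def2-SVP to B3LYP/6-31G(d)//B3LYP-D3(BJ)/def2-SVP raises the barrier, counted from the separated molecules, by 6.0 kcal/mol.

The basis set stays the same at B3LYP-D3(BJ)/6-31G(d). This single point yields a barrier that comes to 11.1 kcal/mol above the separated molecules, in electronic energy at B3LYP-D3(BJ)/6-31G(d)//B3LYP-D3(BJ)/def2-SVP in the gas phase. Its figure for the step as a whole is a reaction energy that comes to -72.6 kcal/mol between the separate, relaxed molecules of the two sides, in electronic energy at B3LYP-D3(BJ)/6-31G(d)//B3LYP-D3(BJ)/def2-SVP in the gas phase. In electronic energy in the gas phase, the change from B3LYP-D3(BJ)/def2-SVP to B3LYP-D3(BJ)/6-31G(d)//B3LYP-D3(BJ)/def2-SVP lowers the barrier, counted from the separated molecules, by 2.1 kcal/mol.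

Three levels with other functionals and other basis sets remain, and PBE0-D3(BJ)/def2-TZVP is taken up now. On the same structures it returns a barrier that comes to 16.0 kcal/mol above the separated molecules, in electronic energy at PBE0-D3(BJ)/def2-TZVP//B3LYP-D3(BJ)/def2-SVP in the gas phase. The step as a whole comes with a reaction energy that comes to -73.6 kcal/mol between the separate, relaxed molecules of the two sides, in electronic energy at PBE0-D3(BJ)/def2-TZVP//B3LYP-D3(BJ)/def2-SVP in the gas phase. In electronic energy in the gas phase, the change from B3LYP-D3(BJ)/def2-SVP to PBE0-D3(BJ)/def2-TZVP//B3LYP-D3(BJ)/def2-SVP raises the barrier, counted from the separated molecules, by 2.8 kcal/mol.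

Then comes M06-2X/6-311+G(d,p). On those geometries the result is a barrier that comes to 19.4 kcal/mol above the separated molecules, in electronic energy at M06-2X/6-311+G(d,p)//B3LYP-D3(BJ)/def2-SVP in the gas phase. For the two sides it has a reaction energy that comes to -70.5 kcal/mol between the separate, relaxed molecules of the two sides, in electronic energy at M06-2X/6-311+G(d,p)//B3LYP-D3(BJ)/def2-SVP in the gas phase. In electronic energy in the gas phase, the change from B3LYP-D3(BJ)/def2-SVP to M06-2X/6-311+G(d,p)//B3LYP-D3(BJ)/def2-SVP raises the barrier, counted from the separated molecules, by 6.2 kcal/mol.

The same basis set serves ωB97X-D/6-311+G(d,p). This last single point delivers a barrier that comes to 18.5 kcal/mol above the separated molecules, in electronic energy at ωB97X-D/6-311+G(d,p)//B3LYP-D3(BJ)/def2-SVP in the gas phase. Its value for the step is a reaction energy that comes to -72.7 kcal/mol between the separate, relaxed molecules of the two sides, in electronic energy at ωB97X-D/6-311+G(d,p)//B3LYP-D3(BJ)/def2-SVP in the gas phase. In electronic energy in the gas phase, the change from B3LYP-D3(BJ)/def2-SVP to ωB97X-D/6-311+G(d,p)//B3LYP-D3(BJ)/def2-SVP raises the barrier, counted from the separated molecules, by 5.3 kcal/mol.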